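In the reaction `CC[C@]1(C)C[C@@H:4]2[CH:7]=[N:9][C@@:1]1(C(=O)OC)[N:6]=[N:5]2>>CC[C@]1(C)C[CH:4]=[CH:7][N:9]=[C:1]1C(=O)OC.[N:5]#[N:6]` the bonds that have to be broken are C1-N6 and N5-C4, and none has to be made between atoms that start apart. The step drawn here, read from left to right, is a retro-Diels-Alder loss of dinitrogen from the bicyclic adduct of an azine and an alkene. The reactant `CC[C@]1(C)C[C@@H:4]2[CH:7]=[N:9][C@@:1]1(C(=O)OC)[N:6]=[N:5]2` has two bridgehead carbons, C1 and C4, linked by three bridges of two atoms each. One bridge is N6-N5, a nitrogen-nitrogen double bond, with N6 on C1 and N5 on C4. A second bridge is C7-N9, a carbon-nitrogen double bond, with N9 on C1 and C7 on C4. The third bridge holds no reacting atom: its methylene group is bonded to C4, and its quaternary carbon, bearing a methyl and an ethyl group, is bonded to C1. C1 carries the methyl ester group and no hydrogen, whereas C4 and C7 carry one hydrogen each. Cleaving C1-N6 and N5-C4 releases N5 and N6 as dinitrogen, `N#N`, whose triple bond replaces the double bond drawn between them. The other product, `CC[C@]1(C)C[CH:4]=[CH:7][N:9]=[C:1]1C(=O)OC`, is a single six-membered ring containing N9: C1-N9 rises to a double bond, C4-C7 rises to a double bond and C7-N9 drops to a single bond. C1 now bears the ester group on a doubly bonded carbon, and C4 and C7 each keep their hydrogen. The geometries come from B3LYP-D3(BJ)/def2-SVP; the barriers, electronic energies in the gas phase, count from the reactant at its lowest located minimum. This step's barrier is 5.4 kcal/mol at B3LYP-D3(BJ)/def2-SVP and 4.0 kcal/mol at B3LYP-D3(BJ)/def2-TZVP: it moves by -1.4 kcal/mol. Of its class 376 steps are computed alike: for them that move has a median of -1.3 kcal/mol, and eight of ten lie between -1.5 kcal/mol and -1.1 kcal/mol: this step lies inside that span. In eight of ten or more of these steps the class's median, added to the barrier at B3LYP-D3(BJ)/def2-SVP, gave the barrier at B3LYP-D3(BJ)/def2-TZVP to within 0.2 kcal/mol: on a next step of the class computed alike allow for that much. With nothing added this step's barriers at B3LYP-D3(BJ)/def2-SVP and at B3LYP-D3(BJ)/def2-TZVP lie 1.4 kcal/mol apart; adding the median gives 4.1 kcal/mol and leaves 0.1 kcal/mol: within the allowance. This step is itself among the 376 steps counted.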